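What happens to the atoms in this step, bond by bond?

Read the groups off the drawing: `C[SiH:6](C)[CH2:3][C:1](c1cccc(Br)c1)=[O:9]>>C[SiH:6](C)[O:9][C:1](c1cccc(Br)c1)=[CH2:3]`. The step drawn here, read from left to right, is a 1,3-shift of a silyl group from carbon to oxygen.

On the left stands a ketone. Its carbonyl carbon C1 is double-bonded to O9 and carries a bromophenyl ring on one side and the methylene carbon C3 on the other. The bromine sits on that ring, meta to the ring carbon that bears C1. C3 bears two hydrogens and the silicon atom Si6, and Si6 carries two methyl groups and one hydrogen of its own. In this molecule O9 bears nothing but C1.

On the right stands a silyl enol ether: C3 is a terminal methylene group, C1 carries the aryl ring, and O9 bridges C1 and Si6. Counting the atoms on both sides gives the same total, which makes the two molecules isomers. Both are neutral, with no formal charge on any atom.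

Reading across the arrow, Si6-O9 is the new bond, and Si6-C3 is gone. C3-C1 rises to a double bond. C1-O9 drops to a single bond.

A reaction energy is the difference between the reactant and the product, each at its lowest located minimum; the comparison is of electronic energies in the gas phase; the two levels differ in how the energy is computed, not in the structures: the geometries are those of B3LYP-D3(BJ)/def2-SVP. This step's reaction energy is -6.9 kcal/mol at B3LYP-D3(BJ)/def2-SVP and -9.2 kcal/mol at B3LYP-D3(BJ)/def2-TZVP: a shift of -2.3 kcal/mol. Over 203 counted steps of this class, the same change of level shifts the reaction energy by -2.5 kcal/mol in the median, by -3.3 kcal/mol to -1.8 kcal/mol in eight of ten; among those counted, this step lies inside that span. On a further step of the class, its reaction energy at B3LYP-D3(BJ)/def2-SVP less 2.5 kcal/mol stands for the one at B3LYP-D3(BJ)/def2-TZVP, with a margin of 0.8 kcal/mol (how far that span reaches from its median); it is the shift's spread that the margin measures: how near either level comes to the true value is another matter. On this step: -6.9 kcal/mol less 2.5 kcal/mol gives -9.4 kcal/mol; at B3LYP-D3(BJ)/def2-TZVP the calculation gives -9.2 kcal/mol; the difference, 0.2 kcal/mol, is inside the margin.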